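`Clc1ccc([CH:2]=[N+:9]=[N-:3])cc1.CC[C:8]#[CH:5]`

The question is how high the barrier of this ring closure stands for each of the four members of the series, ethyl, methoxymethyl, cyclopropyl and methyl, and which other quantity changes from member to member along with it.

The ring in which the bonds change holds five atoms, C2, N9, N3, C8 and C5, and the ethyl member draws them like this: `Clc1ccc([CH:2]=[N+:9]=[N-:3])cc1.CC[C:8]#[CH:5]>>CC[C:8]1=[CH:5][C@H:2](c2ccc(Cl)cc2)[N:9]=[N:3]1`. Its two partners are `[N-:3]=[N+:9]=[CH:2]c1ccc(Cl)cc1` and `[CH:5]#[C:8]CC`, and its product is `CC[C:8]1=[CH:5][C@H:2](c2ccc(Cl)cc2)[N:9]=[N:3]1`. Reading the labels, C2 is the carbon that bears the chlorophenyl ring and one hydrogen, N9 is the central atom of the chain C2, N9, N3, and N3 is the end of that chain. C5 is the alkyne carbon that bears a hydrogen, and C8 is the alkyne carbon that bears the group. Two bonds form, C2-C5 and N3-C8. C2-N9 drops to a single bond, and C5-C8, drawn triple in the partner, stands double in the product.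

The chlorophenyl partner is the same in all four members. What varies is the group on C8, and it sits directly on this reacting atom, while C5 keeps its hydrogen in every member. The other three alkyne partners are `[CH:5]#[C:8]COC` for methoxymethyl, `[CH:5]#[C:8]C1CC1` for cyclopropyl and `[CH:5]#[C:8]C` for methyl. In all four, the atom attached to C8 is a carbon. The ethyl and methyl groups are open chains of carbon and hydrogen, the cyclopropyl group is a ring of three carbons, and the methoxymethyl group carries an oxygen one carbon away from C8. As drawn, the members fall into two sets: three groups of carbon and hydrogen alone, and one group with oxygen.

How high is the climb to the transition state in each member? As a convention for all that comes, the level is ωB97M-V/def2-TZVP//B3LYP-D3(BJ)/def2-SVP in the gas phase, the energies are given in electronic energy and a barrier is counted from the complex of the two partners, unless something else is named. In rising order of the barrier in electronic energy above the complex of the two partners at ωB97M-V/def2-TZVP//B3LYP-D3(BJ)/def2-SVP in the gas phase: the methoxymethyl member, 18.5 kcal/mol; the cyclopropyl member, 20.3 kcal/mol, and the ethyl member, 20.8 kcal/mol, and the methyl member, 21.0 kcal/mol, about the same. The series spans a range of 2.5 kcal/mol between the lowest and the highest value of the barrier in electronic energy above the complex of the two partners at ωB97M-V/def2-TZVP//B3LYP-D3(BJ)/def2-SVP in the gas phase in the series. Beside it stands a range of 2.5 kcal/mol between the lowest and the highest value of the barrier in electronic energy above the complex of the two partners at B3LYP-D3(BJ)/def2-SVP in the gas phase in the series.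

Which quantity changes along with the barrier? Begin with the reaction energy, the gap between the two minima of each path. In rising order of the reaction energy in electronic energy between the minima at the two ends of the path at ωB97M-V/def2-TZVP//B3LYP-D3(BJ)/def2-SVP in the gas phase: the methoxymethyl member, -50.0 kcal/mol, and the ethyl member, -49.5 kcal/mol, and the methyl member, -49.3 kcal/mol, and the cyclopropyl member, -49.2 kcal/mol, about the same.

Next comes the transition state itself: how far have C2-C5 and N3-C8 come there? Bond orders are Wiberg bond orders in the IAO basis, at B3LYP-D3(BJ)/def2-SVP. The transition state is early in all four members. In the ethyl member, C2-C5 stands at 30% of its change in bond order at the transition state of the ethyl member, and N3-C8 stands at 24% of its change in bond order. The methoxymethyl member has the oxygen in its group, and there C2-C5 stands at 30% of its change in bond order at the transition state of the methoxymethyl member, and N3-C8 stands at 23% of its change in bond order. Turning to the cyclopropyl member, C2-C5 stands at 30% of its change in bond order at the transition state of the cyclopropyl member, and N3-C8 stands at 23% of its change in bond order. For the methyl member, C2-C5 stands at 30% of its change in bond order at the transition state of the methyl member, and N3-C8 stands at 24% of its change in bond order.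

Then the distances across the two new bonds at the saddle point. The optimised structures have C2-C5 at 2.23 Å and N3-C8 at 2.30 Å at the transition state of the ethyl member and C2-C5 at 2.21 Å and N3-C8 at 2.32 Å at the transition state of the methoxymethyl member. The remaining pair shows C2-C5 at 2.22 Å and N3-C8 at 2.32 Å at the transition state of the cyclopropyl member and C2-C5 at 2.22 Å and N3-C8 at 2.31 Å at the transition state of the methyl member.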